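The question is how the step `C/[N+:6]([CH2-:4])=[CH:5]/C.C[C:8](C)=[CH:3]C(F)(F)F>>C[N:6]1[CH2:4][C@H:3](C(F)(F)F)[C:8](C)(C)[C@@H:5]1C` runs from its reactant end to its product end, and where along that path its transition state stands.

Two bonds have to be made, C5-C8 and C4-C3. No pair of atoms bonded in the reactants comes apart in the drawing. C5-N6 drops to a single bond, and C8-C3 drops to a single bond. These atoms start out in two molecules. In `[CH2-:4]/[N+:6](C)=[CH:5]\C`, N6 carries a methyl group and a formal positive charge, C4 is a methylene end with a formal negative charge, and C5 carries a methyl group and one hydrogen. In `C[C:8](C)=[CH:3]C(F)(F)F`, C8 carries two methyl groups, while C3 carries one hydrogen and the trifluoromethyl group. The new bonds join C5 to the dimethyl-substituted carbon C8, and the methylene end C4 to C3, the carbon with the trifluoromethyl group. In `C[C@@H:5]1[N:6](C)[CH2:4][C@H:3](C(F)(F)F)[C:8]1(C)C`, the atoms N6, C4, C3, C8 and C5 make up a ring of five atoms, N6 carries no formal charge and keeps its methyl group, and C8 is bonded to four carbons.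

As drawn, from left to right, this step is a 1,3-dipolar cycloaddition of an azomethine ylide to an alkene.

The path followed here is the exo one, with the trifluoromethyl group as the reference group, and the reacting atoms form a ring of five atoms at its transition state.

The answer now needs numbers from the calculation, and here the level is B3LYP-D3(BJ)/def2-SVP in the gas phase, energies are told in electronic energy and a barrier is measured from the complex of the two partners, save where something else is named. For the bonds, the charges are IAO charges and the bond orders are of Wiberg's kind, in the IAO basis.

Where does the transition state lie? The transition state is reached at 33% of the stretch of the path in which the bonds change. The atoms to look at there are C5 with C8 and C4 with C3: the point at 33% of the stretch of the path in which the bonds change has an electronic energy at B3LYP-D3(BJ)/def2-SVP in the gas phase of 3.8 kcal/mol above the complex of the two partners, with 2.47 Å for C5-C8 (bond order 0.26), 2.51 Å for C4-C3 (0.23).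

How far have the two forming bonds come at that saddle point? At the transition state the two forming bonds stand, on average, at 23% of their change in bond order; under 40% counts as early and over 60% as late, so it is early; the per cent of the stretch measures something else, the place on the way.

How high is the barrier? The calculation gives a 3.8 kcal/mol barrier at B3LYP-D3(BJ)/def2-SVP in the gas phase, in electronic energy, above the complex of the two partners. Beside it stands a 6.0 kcal/mol barrier at ωB97M-V/def2-TZVP//B3LYP-D3(BJ)/def2-SVP in the gas phase, in electronic energy, above the complex of the two partners.

The path runs in one stage. Throughout, N6 remains bonded to both C4 and C5.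

Then the same two pairs of atoms, C5 with C8 and C4 with C3, are the ones to look at again: the point at 97% of the stretch of the path in which the bonds change has an electronic energy at B3LYP-D3(BJ)/def2-SVP in the gas phase of 42.3 kcal/mol below the complex of the two partners, with 1.67 Å for C5-C8 (bond order 0.91), 1.71 Å for C4-C3 (0.91).

The path goes on beyond the point at 97% of that stretch: the energy there is still 16.5 kcal/mol above the minimum at the product end of the path. The step comes out with a -58.8 kcal/mol reaction energy at B3LYP-D3(BJ)/def2-SVP in the gas phase, in electronic energy, between the minima at the two ends of the path.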